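Question: in this sultine, which bonds are gone and which are new on the product side, and where does the step stand in its class?

Answer: in `C[C:5]1=[C:4](c2ccc(C#N)cc2)[CH2:9][O:3][S@:8](=O)[CH2:1]1>>C[C:5]([C:4](c1ccc(C#N)cc1)=[CH2:9])=[CH2:1].O=[S:8]=[O:3]`, a methyl group sits on C5 and a para-cyanophenyl group on C4, the two carbons of the ring double bond, and C1 and C9 next to them are each a methylene group. As drawn, from left to right, this step is a retro-hetero-Diels-Alder loss of sulfur dioxide from a sultine to a diene. The reactant `C[C:5]1=[C:4](c2ccc(C#N)cc2)[CH2:9][O:3][S@:8](=O)[CH2:1]1` is a ring of six atoms: C5 is double-bonded to C4, C4 is joined to C9, C9 to O3, O3 to S8, S8 to C1 and C1 back to C5. S8 also bears a doubly bonded oxygen outside the ring and is drawn as a stereocentre. The product side holds two molecules. One is the open-chain diene `[CH2:1]=[C:5](C)[C:4](=[CH2:9])c1ccc(C#N)cc1`, with its four carbons in the sequence C1, C5, C4, C9. The other is sulfur dioxide, `O=[S:8]=[O:3]`, in which S8 holds O3 and the second oxygen. Two bonds break, C1-S8 and C9-O3, and with them the ring is open. C1-C5 and C4-C9 each rise to a double bond, O3-S8 rises to a double bond, and C5-C4 drops to a single bond. On the diene, the new C1-C5 double bond carries the methyl group at C5, and the new C4-C9 double bond carries the aryl group at C4. Of the six ring atoms, four end up in the diene and two in sulfur dioxide.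

Each reaction energy is taken between the separate, relaxed molecules of the two sides; all energies are electronic energies in the gas phase; one set of geometries, optimised at B3LYP-D3(BJ)/def2-SVP, serves both levels. For this step the calculation gives a reaction energy of 9.7 kcal/mol at B3LYP/def2-SVP and of 16.3 kcal/mol at B3LYP-D3(BJ)/def2-SVP; the shift is +6.6 kcal/mol. In this class, with 326 steps counted, the shift has its median at +7.7 kcal/mol; +6.0 kcal/mol to +8.9 kcal/mol holds eight of ten; this step, one of those counted, lies inside that span. For a further step of this class, the class's rule gives its reaction energy at B3LYP-D3(BJ)/def2-SVP as the one at B3LYP/def2-SVP plus 7.7 kcal/mol; the margin is 1.7 kcal/mol, as far as that span reaches from the median; that margin is on the change of level alone. On this step: 9.7 kcal/mol plus 7.7 kcal/mol gives 17.4 kcal/mol; at B3LYP-D3(BJ)/def2-SVP the calculation gives 16.3 kcal/mol; the difference, 1.1 kcal/mol, is inside the margin. Oxidised sulfur needs a larger basis than def2-SVP. B3LYP-D3(BJ)/def2-SVP puts this step's reaction energy too high: on the same geometries ωB97M-V/def2-TZVP gives +9.7 kcal/mol.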